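A forecaster working blind would see the structures, the bonds that change, the level and the medium, and would see no number of the calculation. The reaction as drawn is `CS[CH:8]=[C:3]=O.FC(F)(F)c1cccc([CH:6]=[O:1])c1>>CS[C@H:8]1[C:3](=O)[O:1][C@@H:6]1c1cccc(C(F)(F)F)c1`. The step drawn here, read from left to right, is a [2+2] cycloaddition of a ketene with a carbonyl compound to a beta-lactone. Partner A is `CS[CH:8]=[C:3]=O`, which bears C3 and C8, and partner B is `[O:1]=[CH:6]c1cccc(C(F)(F)F)c1`, which bears O1 and C6.

What can be read off the drawing? Two bonds form, C8-C6 and C3-O1. C3 is the central carbon of the ketene and keeps its own carbonyl oxygen in the product. C8 is the end carbon of the ketene and bears the methylthio group. C6 is the carbonyl carbon of partner B and bears the aryl ring with the trifluoromethyl group, and O1 is its oxygen. C8-C3 drops to a single bond, and C6-O1 drops to a single bond. The product ring has four atoms.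

What could be guessed from this alone? The forecaster thought that the lost conjugation of the cumulene, its twist and the closing of the small ring would all cost energy. The forecaster judged that these costs would make up the barrier. The forecaster reasoned that O1 would attack C3 and that C8 would close onto C6 only afterwards. The forecaster argued that C3-O1 should be fairly well formed at the transition state and that C8-C6 should stay long. The forecaster concluded that the transition state would be central on the path overall.

Now the calculation, and energy is the thing to settle. What follows is electronic energy at ωB97M-V/def2-TZVP on geometries from B3LYP-D3(BJ)/def2-SVP in the gas phase wherever nothing else is named, with each barrier counted from the separated molecules. Which frontier orbitals stand nearest each other? The gap from the HOMO of partner B to the LUMO of partner A at B3LYP-D3(BJ)/def2-SVP, 6.0 eV, is larger than the gap from the HOMO of partner A to the LUMO of partner B at B3LYP-D3(BJ)/def2-SVP, 4.1 eV. What does it cost to bring each partner into shape? The electronic distortion energy of partner A at B3LYP-D3(BJ)/def2-SVP in the gas phase, 21.1 kcal/mol, is larger than that of partner B, 3.4 kcal/mol. How do these costs meet in a barrier? The 21.1 kcal/mol of electronic energy to distort partner A, the 3.4 kcal/mol of electronic energy to distort partner B and the electronic interaction energy of -12.1 kcal/mol between them add up to the barrier of 12.4 kcal/mol in electronic energy above the separated molecules at B3LYP-D3(BJ)/def2-SVP in the gas phase. What, then, is the height to judge? The calculation arrives at a barrier of 20.5 kcal/mol in electronic energy above the separated molecules at ωB97M-V/def2-TZVP//B3LYP-D3(BJ)/def2-SVP in the gas phase. The blind forecast of 24.0 kcal/mol for the barrier in electronic energy above the separated molecules at ωB97M-V/def2-TZVP//B3LYP-D3(BJ)/def2-SVP in the gas phase was 3.5 kcal/mol too high. The overall balance of the step is a reaction energy of -29.3 kcal/mol in electronic energy between the separate, relaxed molecules of the two sides at ωB97M-V/def2-TZVP//B3LYP-D3(BJ)/def2-SVP in the gas phase.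

Is the structure a true saddle point? The optimised geometry has a single imaginary frequency of 308i cm-1. What moves in that mode? Of the stretching of the two forming bonds in the imaginary mode, C3-O1 makes up 93%. Where does the carbon-carbon contact stand? The path ends with a C8-C6 distance of 1.56 Å at the product end of the path, and the saddle point has a C8-C6 distance of 2.68 Å at the transition state. The forecast of 2.35 Å for C8-C6 was 0.33 Å too short. The other forming bond ends with a C3-O1 distance of 1.37 Å at the product end of the path, and the saddle point has a C3-O1 distance of 1.70 Å at the transition state. The forecast of 1.75 Å for C3-O1 was 0.05 Å too long, which counts as a hit.

Distances still leave a question open: what has happened to the bonding itself? Bond orders are Wiberg bond orders in the IAO basis and charges are IAO charges, at B3LYP-D3(BJ)/def2-SVP. What do the forming bonds carry at the saddle point? The bond order of C3-O1 at the transition state, 0.51, is larger than that of C8-C6, 0.14. And the two bonds that lose order? The same point has a bond order of 1.41 for C8-C3 at the transition state and a bond order of 1.46 for C6-O1. The carbonyl atoms of partner B can be followed too: the path starts with O1 with a charge of -0.39 e at the reactant end of the path and reaches O1 with a charge of -0.32 e at the transition state. The carbon of that pair goes from C6 with a charge of 0.25 e at the reactant end of the path to C6 with a charge of 0.18 e at the transition state. How far has each forming bond come? C8-C6 has covered 15% of the way to its product bond order, and C3-O1 has covered 48% of the way to its product bond order. The two forming bonds have made 31% of their change in bond order on average. On the place of this saddle point along the path, the blind forecast that the transition state would be central does not hold: this is an early transition state.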